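`O=[N+]([O-])c1cccc([N:9]=[N+:6]=[N-:3])c1.C[C:8]#[C:2]C(F)F`

Two bonds have to be made here, N9-C8 and N3-C2, and nothing has to be broken off; the reaction as drawn is `O=[N+]([O-])c1cccc([N:9]=[N+:6]=[N-:3])c1.C[C:8]#[C:2]C(F)F>>C[c:8]1[n:9](-c2cccc([N+](=O)[O-])c2)[n:6][n:3][c:2]1C(F)F`. As drawn, from left to right, this step is a 1,3-dipolar cycloaddition of an azide to an alkyne.

Let me go through what is on the page. On the left sits the aryl azide: N9 is the azide nitrogen attached to the benzene ring, N6 is the central nitrogen, and N3 is the terminal nitrogen. The benzene ring also carries a nitro group, meta to the azide. The partner is an alkyne with a methyl group on C8 and a difluoromethyl group on C2. In the drawn product, C8 keeps its methyl group, C2 keeps its difluoromethyl group, N9 keeps its aryl ring, and the five atoms C8, N9, N6, N3 and C2 form one ring. N9 pairs with C8 and N3 with C2, which places the methyl-bearing carbon next to the aryl-bearing nitrogen in that ring. C8-C2 starts as the triple bond of the alkyne, and N9-N6 and N6-N3 start in the azide chain; these atoms stay joined and their bonds become bonds of the ring.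

Three things stay open for anyone planning this step: the place of the top of the climb, its height, and the energy at the far end. Terms first: unless the sentence names something else, read every energy as electronic energy at B3LYP-D3(BJ)/def2-SVP in the gas phase and every barrier as measured from the complex of the two partners. Likewise, by bond order is meant the Wiberg bond order in the IAO basis, by charge the IAO charge.

Where does the transition state lie? 28% of the stretch of the path in which the bonds change lies before the transition state. On the computed path, look at N9 and C8, and at N3 and C2: once 28% of the stretch of the path in which the bonds change lies behind, the electronic energy at B3LYP-D3(BJ)/def2-SVP in the gas phase has come to 21.9 kcal/mol above the complex of the two partners; N9-C8 measures 2.31 Å (bond order 0.23), N3-C2 measures 2.09 Å (0.32). How high is the climb? The computed answer is a 21.9 kcal/mol barrier at B3LYP-D3(BJ)/def2-SVP in the gas phase, in electronic energy, above the complex of the two partners. Beside it stands a 25.0 kcal/mol barrier at ωB97M-V/def2-TZVP//B3LYP-D3(BJ)/def2-SVP in the gas phase, in electronic energy, above the complex of the two partners. How far have the bond changes come at the transition state? Judged by how far the bond changes have come at the transition state, 21% on average (under 40% early, over 60% late), the transition state is early; the per cent of the stretch says where it lies on the way, which is another measure. Along the path the bonds change in one stage.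

On the same computed path, N9-C8 and N3-C2 are again the bonds to read: once 98% of the stretch of the path in which the bonds change lies behind, the electronic energy at B3LYP-D3(BJ)/def2-SVP in the gas phase has come to 39.7 kcal/mol below the complex of the two partners; N9-C8 measures 1.47 Å (bond order 1.15), N3-C2 measures 1.38 Å (1.26). From the point at 98% of that stretch the energy has 24.1 kcal/mol yet to fall to the minimum at the product end of the path. The step as a whole carries a reaction energy of -63.8 kcal/mol at B3LYP-D3(BJ)/def2-SVP in the gas phase, in electronic energy, between the minima at the two ends of the path.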